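Which bonds change in `CC(C)(C)[C@H:4]1[CH:2]=[CH:3][CH2:7]1>>CC(C)(C)/[CH:4]=[CH:2]/[CH:3]=[CH2:7]`, and what does each reacting atom bear at the end of the step?

The single substituent on the left is a tert-butyl group, a quaternary carbon carrying three methyl groups. It sits on C4, which also bears one hydrogen and is the stereocentre of the molecule. The ring neighbours of C4 are C2 and C7: C2 carries one hydrogen and is double-bonded to C3, which also carries one hydrogen, and C7 is a methylene carbon joined to C3.

As drawn, from left to right, this step is an electrocyclic ring opening of a cyclobutene.

The ring consists of four carbons, C4, C2, C3 and C7, with C4 bonded to both C2 and C7. Both structures are neutral, with no formal charge on any atom, and they are isomers of each other.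

Reading across the arrow, C4-C7 breaks, and it is the one bond lost from the drawing. C4-C2, a single bond in the ring, rises to a double bond. C3-C7, also a single bond in the ring, rises to a double bond. C2-C3, the double bond of the ring, drops to a single bond. No pair of atoms becomes newly bonded: every connection on the right already stands on the left. The tert-butyl group and the hydrogens stay on the carbons that carry them.

What is new on the right is an open chain, a diene. The stereocentre at C4 is gone, and C4 now bears the tert-butyl group and one hydrogen at a double bond to C2, with the tert-butyl group drawn trans to C3 across that bond. C7 is now the methylene end of the second double bond.

B3LYP-D3(BJ)/def2-SVP for energies, geometries and harmonic frequencies alike, an ideal gas at 298.15 K and 1 atm; in this class one molecule passes through the saddle point, and barriers count from the reactant at its lowest located minimum. Added here are the changes in zero-point energy and thermal enthalpy and the entropy term, which is minus the temperature times the change in entropy. A correction of -2.3 kcal/mol leads from 32.9 kcal/mol in electronic energy to 30.6 kcal/mol in free energy. By itself the entropy term is -0.5 kcal/mol: on one molecule's way to the saddle point, translation and nearly all rotation stay as they were. 208 reactions counted for the class: a median correction of -1.8 kcal/mol, four in five between -2.5 kcal/mol and -1.3 kcal/mol; here it lies inside that range. What to try on a further reaction of the class: take off 1.8 kcal/mol, allow a margin of 0.7 kcal/mol; at least four cases in five stayed inside that. For this reaction the median correction gives 31.1 kcal/mol, the computed barrier 30.6 kcal/mol: a gap of 0.5 kcal/mol, inside the margin.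

How often such an estimate holds was counted on some computed cases of the class; for further cases it may hold less often.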